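The bonds to be made and broken carry their atom labels in the reaction as drawn: `CO[B:1](OC)[CH2:2][C:7]#[C:8]C(F)(F)F.C[CH:5]=[O:6]>>CO[B:1](OC)[O:6][C@@H:5](C)[C:8](C(F)(F)F)=[C:7]=[CH2:2]`.

As drawn, from left to right, this step is a propargylboration of an aldehyde, in which the far end of the triple bond takes the carbonyl carbon over a ring of six.

Which bonds are new on the right, and which are gone? C8-C5 forms, between the alkyne carbon that bears the trifluoromethyl group and the carbonyl carbon of the aldehyde. B1-O6 forms too, between boron and the carbonyl oxygen. C2-B1 breaks, and the methylene carbon C2 has no bond to boron on the right.

What becomes of the bonds that join the same atoms on both sides? C7-C2, a single bond on the left, rises to a double bond. C8-C7 is triple on the left and double on the right. O6-C5 drops to a single bond.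

What are the two molecules on the left? One is a boronic ester: B1 carries two methoxy groups and the methylene carbon C2, and C2 is attached to the alkyne carbon C7. The other is acetaldehyde, in which C5 carries a methyl group and a hydrogen beside its double bond to O6.

What stands on the right? There is one molecule, both an allene and a borate ester. Its allene carbons are C2, C7 and C8, with C2 as a methylene end, and three oxygens surround B1. C5 is a stereocentre here, drawn with one defined configuration, and the aldehyde carbon on the left has none.

Throughout this class two molecules become one; the level is B3LYP-D3(BJ)/def2-SVP in the gas phase, for geometries and harmonic frequencies too; each reaction energy is the difference between the separate, relaxed molecules of the two sides: what the product side has, less what the reactant side has. For this step the calculation gives a reaction energy of -50.3 kcal/mol in electronic energy and of -46.9 kcal/mol with zero-point energy: its correction is +3.4 kcal/mol. The correction is a change in zero-point energy, the energy that every vibration keeps even at absolute zero: two molecules end as one, so free motion has turned into further vibrations, and the product side holds more zero-point energy. Class aside, over 22,029 computed steps in which two molecules become one, none larger than 28 non-hydrogen atoms, around a median of +4.5 kcal/mol, four in five of the corrections lie from +3.4 kcal/mol to +5.6 kcal/mol; where no class is known, add 4.5 kcal/mol to the electronic reaction energy and keep a margin of 1.1 kcal/mol. That margin comes from the classes counted, most of them cycloadditions, and holds less often outside them. Within the class, over 34 counted steps, the correction has its median at +3.6 kcal/mol; +3.1 kcal/mol to +4.2 kcal/mol holds four of five; this step lies inside that range. For a further step of the class: add 3.6 kcal/mol to its electronic reaction energy to obtain the one with zero-point energy; margin 0.6 kcal/mol, that range's farthest reach from its median; neither margin says how accurate a reaction energy is at this level: each measures the spread of the correction. Here the rule by the count of molecules yields -45.8 kcal/mol and the calculation -46.9 kcal/mol: a gap of 1.1 kcal/mol, inside that rule's margin of 1.1 kcal/mol. With the class known, -50.3 kcal/mol plus 3.6 kcal/mol comes to -46.7 kcal/mol, which leaves 0.2 kcal/mol to the computed -46.9 kcal/mol, inside the class's margin of 0.6 kcal/mol; the nearer estimate is the class's.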